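`CC(=O)OC[N+:7](=[CH2:5])[C-:2](C)[CH:1]=[C:8](C)[CH3:3]`

How far has H3 travelled from C3 toward C5 when this step stands at its transition state? Start with the reaction as drawn: `CC(=O)OC[N+:7](=[CH2:5])[C-:2](C)[CH:1]=[C:8](C)[CH3:3]>>CC(=O)OC[N:7]([CH3:5])/[C:2](C)=[CH:1]\[C:8](C)=[CH2:3]`.

As drawn, from left to right, this step is a [1,6] shift of hydrogen from a methyl group, cis to the dipole on the far carbon of the vinyl group, to the methylene end of a vinyl azomethine ylide, giving an N-methyl-1-aminodiene.

Now read the left side with me. N7 carries the formal plus charge, a side chain with an ester group, and a double bond to the methylene end, C5. Its other neighbour, C2, carries the formal minus charge and a methyl group. From C2 the chain runs through C1, which is double-bonded to C8. C8 bears a methyl group of its own, and C3 is the carbon of the second methyl group there, the one that holds H3.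

What has to happen? H3-C5 forms and H3-C3 breaks. Along the chain, C3-C8 rises to a double bond and C1-C2 rises to a double bond, while C8-C1 drops to a single bond and N7-C5 drops to a single bond. On the right, neither N7 nor C2 carries a formal charge, and C5 has become a methyl group on nitrogen.

So where does the hydrogen stand at the saddle point? The optimised structure has H3-C5 at 1.59 Å and H3-C3 at 1.24 Å at the transition state. For scale, the calculation has H3-C3 at 1.12 Å at the reactant end of the path and H3-C5 at 1.10 Å at the product end of the path.

Which of the two bonds has come further? The charges are IAO charges and the bond orders are of Wiberg's kind, in the IAO basis, at B3LYP-D3(BJ)/def2-SVP. At the saddle point you find H3-C5 with a bond order of 0.29 at the transition state and H3-C3 with a bond order of 0.64. H3-C5 has covered 26% of the way to its product bond order, and H3-C3 has covered 27% of the way to its product bond order. H3-C3 and H3-C5 are about equally far along at the transition state.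

What charge does the travelling hydrogen carry on its way? You see 0.13 e on H3 at the reactant end of the path and 0.14 e on H3 at the transition state.

And where does this point lie between the two ends? On average the two forming and breaking bonds stand at 26% of their change in bond order, and this is an early transition state. Does the path break up into stages? The path has a single stage.

Now for the energy. Unless the sentence names something else, read every energy as electronic energy at M06-2X/def2-TZVP on geometries from B3LYP-D3(BJ)/def2-SVP in the gas phase and every barrier as measured from the minimum at the reactant end of the path. How high is the climb to this saddle point? The calculation gives a 3.7 kcal/mol barrier in electronic energy above the minimum at the reactant end of the path at M06-2X/def2-TZVP//B3LYP-D3(BJ)/def2-SVP in the gas phase. And where does the step end? It closes with a reaction energy that comes to -32.2 kcal/mol in electronic energy between the minima at the two ends of the path at M06-2X/def2-TZVP//B3LYP-D3(BJ)/def2-SVP in the gas phase.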